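Straight from the drawing, `[CH:8]#[CH:3].Cl[B:4](c1ccccc1)[Cl:5]>>Cl[B:4](c1ccccc1)/[CH:8]=[CH:3]\[Cl:5]`: each alkyne carbon, C8 and C3, carries one hydrogen and nothing else, and the three-coordinate boron B4 carries a phenyl ring, an unlabelled chlorine and the labelled chlorine Cl5. As drawn, from left to right, this step is a haloboration of an alkyne, boron and the halogen adding to one side over four centres. Hydrogen is the only substituent on either alkyne carbon, so C8 and C3 are equivalent as drawn, and calling the carbon that takes boron C8 is just labelling. Both molecules are neutral as drawn, and the product holds every atom of the two of them. Two bonds form and one breaks: C8-B4 forms, C3-Cl5 forms, B4-Cl5 breaks. C8-C3 is drawn triple in the alkyne and double in the product. New in `Cl[B:4](c1ccccc1)/[CH:8]=[CH:3]\[Cl:5]`: C8 bears B4 and a hydrogen, C3 bears Cl5 and a hydrogen, with B4 and Cl5 cis across C8-C3, and B4 now bears C8, the phenyl ring and one chlorine. The geometries come from B3LYP-D3(BJ)/def2-SVP; the barriers, electronic energies in the gas phase, count from the separated molecules. -2.0 kcal/mol: by so much this step's barrier moves from M06-2X/def2-TZVP, 24.5 kcal/mol, to ωB97M-V/def2-TZVP, 22.5 kcal/mol. Over 53 steps of the class, computed alike, that change has a median of -2.4 kcal/mol; its middle eight tenths run from -3.1 kcal/mol to -1.9 kcal/mol: this step lies inside that span. The barrier at ωB97M-V/def2-TZVP of a next step computed alike is estimated by its barrier at M06-2X/def2-TZVP with the class's median added, give or take 0.7 kcal/mol: the sum lay that near in eight of ten or more of the steps counted. With nothing added this step's barrier at M06-2X/def2-TZVP lies 2.0 kcal/mol from the one at ωB97M-V/def2-TZVP; the class's median brings it to 22.1 kcal/mol, which is 0.4 kcal/mol off: within the allowance. This step is itself among the 53 steps counted.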